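In `CC[C:9](C)=[C:4]=O.O=[C:3]=[CH:7]Br>>CC[C@@:9]1(C)[C:4](=O)[C@@H:7](Br)[C:3]1=O` the bonds to be made are C9-C3 and C4-C7, and the double bonds to be reduced are C9-C4 and C7-C3. As drawn, from left to right, this step is a [2+2] cycloaddition of two ketenes to a cyclobutane-1,3-dione. The molecule on the left, `CC[C:9](C)=[C:4]=O`, is a ketene whose terminal carbon C9 bears an ethyl group and a methyl group. C9 is joined to the central carbon C4 by a double bond, and C4 carries its oxygen by a further double bond. The other molecule, `O=[C:3]=[CH:7]Br`, is also a ketene: its terminal carbon C7 bears one hydrogen and one bromine, and its central carbon C3 carries the oxygen. The labels pair the two molecules crosswise. C9-C3 joins the terminal carbon of the one ketene to the central carbon of the other, and C4-C7 joins the central carbon of the one to the terminal carbon of the other. Two bonds form, C9-C4 drops to a single bond, and C7-C3 drops to a single bond. None of the four labelled atoms loses a neighbour, and the carbon-bromine bond on C7 is untouched. The carbon-oxygen bonds on C4 and C3 are double on both sides of the arrow. New in `CC[C@:9]1(C)[C:3](=O)[C@H:7](Br)[C:4]1=O` is a four-membered carbon ring in which the carbonyl carbons C4 and C3 stand opposite each other. C9 is now a ring carbon bearing the ethyl and methyl groups, C7 a ring carbon bearing hydrogen and bromine, and the product is drawn with its configuration specified at both. Electronic energies in the gas phase, barriers from the separated molecules; both levels on geometries from B3LYP-D3(BJ)/def2-SVP. This step's barrier is 8.8 kcal/mol at M06-2X/def2-TZVP and 8.1 kcal/mol at ωB97M-V/def2-TZVP: it moves by -0.7 kcal/mol. The class's own record, 99 steps computed alike: a median move of -0.4 kcal/mol, eight of ten from -1.3 kcal/mol to +0.2 kcal/mol: this step lies inside that span. The class's median move, -0.4 kcal/mol, is small: what counts on a next step of this class computed alike is the allowance: the barrier at M06-2X/def2-TZVP with the median added came within 0.9 kcal/mol of the barrier at ωB97M-V/def2-TZVP in eight of ten or more of these steps. For this step too the sum came within the allowance: 8.4 kcal/mol, 0.3 kcal/mol from its barrier at ωB97M-V/def2-TZVP; taken as it is, the barrier at M06-2X/def2-TZVP misses that at ωB97M-V/def2-TZVP by 0.7 kcal/mol; this step is one of the 99 steps counted.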